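Bonds to settle in `CCOc1ccc([C:9]2=[CH:5][C:2](=[O:8])[C:10](=[O:3])[O:4]2)cc1>>CCOc1ccc([C:9]([CH:5]=[C:2]=[O:8])=[O:4])cc1.[C-:10]#[O+:3]`: O4-C10 and C10-C2 are the two that break, and every bond on the right joins a pair of atoms already joined on the left. As drawn, from left to right, this step is a loss of carbon monoxide from a furan-2,3-dione to an alpha-oxoketene.

The reactant `CCOc1ccc([C:9]2=[CH:5][C:2](=[O:8])[C:10](=[O:3])[O:4]2)cc1` is one molecule with a five-membered ring of four carbons and one oxygen. The ring oxygen O4 sits between C9 and C10. C10 and C2 are neighbouring ring carbonyl carbons, C10 carrying O3 and C2 carrying O8. C5-C9 is the ring's carbon-carbon double bond. C9 also bears the para-ethoxyphenyl group, and C5 bears a hydrogen.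

Breaking those two bonds opens the ring and releases C10 and O3 as a separate two-atom molecule, `[C-:10]#[O+:3]`. Its C10-O3 link, a double bond in the reactant, is drawn as a triple bond here, with a formal negative charge on C10 and a formal positive charge on O3. The other product, `CCOc1ccc([C:9](=[O:4])[CH:5]=[C:2]=[O:8])cc1`, is an open chain that holds O4, C9, C5, C2 and O8. O4-C9 rises to a double bond, which makes C9 a ketone carbon. C5-C9 drops to a single bond. C2-C5 rises to a double bond. C2 then carries two double bonds, one to C5 and one to O8, and that run of C5, C2 and O8 is the ketene end of the chain.

The geometries, the harmonic frequencies and the energies all come from one level, B3LYP-D3(BJ)/def2-SVP in the gas phase; each reaction energy is the difference between the separate, relaxed molecules of the two sides: what the product side has, less what the reactant side has; throughout this class one molecule becomes two. This step's reaction energy is 23.6 kcal/mol in electronic energy and 19.2 kcal/mol with zero-point energy: a correction of -4.4 kcal/mol. Zero-point energy is what vibrations hold even at absolute zero; where one molecule splits, some of its vibrations turn into translation and rotation of the two parts, which takes from the product side's zero-point energy. Leaving the class aside and counting all 8,144 computed steps in which one molecule becomes two, none larger than 24 non-hydrogen atoms, the median of the corrections is -3.8 kcal/mol and four in five fall between -5.0 kcal/mol and -2.4 kcal/mol; for a step whose class is not counted, that gives: electronic reaction energy less 3.8 kcal/mol, margin 1.4 kcal/mol. Narrowed to this class (350 counted steps) the median correction is -4.3 kcal/mol and four in five fall between -4.5 kcal/mol and -3.9 kcal/mol; this step's own correction lies inside that range. The reaction energy with zero-point energy of a further step of this class is estimated by its electronic reaction energy less 4.3 kcal/mol, the margin being 0.4 kcal/mol (how far that range reaches from its median); a margin here is on the correction alone, not on the reaction energy's own accuracy. This step by the coarser rule: 19.8 kcal/mol, against 19.2 kcal/mol from the calculation, a gap of 0.6 kcal/mol, inside that rule's margin of 1.4 kcal/mol. The class's rule yields 23.6 kcal/mol less 4.3 kcal/mol, that is 19.3 kcal/mol, and leaves 0.1 kcal/mol to the computed 19.2 kcal/mol: inside the class's margin of 0.4 kcal/mol; on this step the class's rule is the closer of the two. B3LYP-D3(BJ)/def2-SVP puts this step's electronic reaction energy too high: on the same geometries ωB97M-V/def2-TZVP gives +15.2 kcal/mol.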